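Which bonds have to change in `C[C:1](C)=[N+:7]=[N-:4].C[C:5](C=O)=[CH2:6]>>C[C:1]1(C)[N:7]=[N:4][C@:5](C)(C=O)[CH2:6]1`, atom by atom?

C1-C6 and N4-C5 have to be made: these are the two bonds that form, and each joins one molecule to the other. The step drawn here, read from left to right, is a 1,3-dipolar cycloaddition of a diazo compound to an alkene. Take the diazo compound on the left. Its three-atom chain runs from C1 through N7 to N4. C1 carries two methyl groups and a double bond to N7, N7 bears a formal positive charge, and N4, the terminal nitrogen, bears a formal negative charge. The alkene on the right has a methylene end, C6, double-bonded to C5, and C5 carries a methyl group and an aldehyde group. No drawn bond is cut outright. On the diazo side, C1-N7 drops to a single bond; on the alkene side, C6-C5 drops to a single bond. The product is a five-membered ring carrying no formal charges, with a nitrogen-nitrogen double bond in it. C5 is drawn as a stereocentre, its four neighbours being N4, C6, a methyl carbon and the aldehyde carbon.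

Only the level of the energy changes: the geometries are those of B3LYP-D3(BJ)/def2-SVP; by reaction energy is meant the difference between the separate, relaxed molecules of the two sides; the energies are electronic, in the gas phase. From M06-2X/def2-TZVP to ωB97M-V/def2-TZVP this step's reaction energy goes from -35.5 kcal/mol to -39.9 kcal/mol, a shift of -4.4 kcal/mol. In this class, with 719 steps counted, the same change of level shifts the reaction energy by -4.3 kcal/mol in the median, by -4.9 kcal/mol to -3.6 kcal/mol in eight of ten; this step is among those counted and lies inside that span. For a further step of this class, the reaction energy at ωB97M-V/def2-TZVP is estimated as the one at M06-2X/def2-TZVP less 4.3 kcal/mol, with a margin of 0.7 kcal/mol, as far as that span reaches from the median; it is the shift's spread that the margin measures: how near either level comes to the true value is another matter. On this step: -35.5 kcal/mol less 4.3 kcal/mol gives -39.8 kcal/mol, where ωB97M-V/def2-TZVP gives -39.9 kcal/mol; 0.1 kcal/mol apart, inside the margin.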